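How high is the barrier of this step, and what does its transition state look like?

Let us take it slowly. The forecaster's first thought on seeing `COC(OC)[C:2]1=[CH:8][CH:7]=[CH:6][CH2:10][S:4](=O)(=O)[CH2:3]1>>COC(OC)[C:2](/[CH:8]=[CH:7]\[CH:6]=[CH2:10])=[CH2:3].O=[S:4]=O` was that the ring should give up its sulfur dioxide in one motion, with both carbon-sulfur bonds going at once.

The step drawn here, read from left to right, is a cheletropic loss of sulfur dioxide from a 2,7-dihydrothiepine 1,1-dioxide to a hexa-1,3,5-triene whose middle double bond is cis along the chain.

Read the drawing with me now, since nothing has been calculated yet and all of this comes from looking. The ring holds seven atoms: C2, C8, C7, C6, C10, S4 and C3. S4 carries two oxygens, and C2 carries the dimethoxymethyl group, so that group stands right beside C3. Two bonds break, C10-S4 and C3-S4. Along the carbon chain, C10-C6, C7-C8 and C2-C3 each rise to a double bond, and C6-C7 and C8-C2 each drop to a single bond. On the right of the arrow stand the open triene, which keeps the dimethoxymethyl group on C2, and sulfur dioxide, which contains S4.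

What would the saddle point look like from the structures alone? The forecaster judged the driving force large, since an open conjugated triene and a very stable small molecule would replace the ring. Such a pull should bring the transition state toward the reactant side. The forecaster argued that both carbon-sulfur bonds would still have to stretch considerably for the pi system to reorganize. It concluded that the transition state would be central.

What about the two lengths? The forecaster thought that the dimethoxymethyl group would slightly stabilize partial charge at C3 and give a little push there. That should lengthen C3-S4 a bit more than C10-S4.

And the height? The forecaster reasoned that this ring should lose sulfur dioxide readily, because the product would gain a full extra conjugated double bond.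

Keep those thoughts in mind while we go through the calculation, one item at a time, beginning with the geometry. The ring starts with C10-S4 at 1.85 Å at the reactant end of the path and C3-S4 at 1.84 Å. The optimised saddle point has C10-S4 at 2.49 Å at the transition state. The forecast of 2.40 Å for C10-S4 was 0.09 Å too short, which counts as a hit. The other breaking bond comes out as C3-S4 at 2.25 Å. The forecast of 2.48 Å for C3-S4 was 0.23 Å too long. The guess that C3-S4 would lengthen more than C10-S4 does not hold.

Lengths tell you where the atoms sit; for the bonding itself, charges are IAO charges and bond orders are Wiberg bond orders in the IAO basis, at B3LYP-D3(BJ)/def2-SVP. The saddle point has C10-S4 with a bond order of 0.21 at the transition state and C3-S4 with a bond order of 0.34. In the carbon chain it has C10-C6 with a bond order of 1.57, C7-C8 with a bond order of 1.52 and C2-C3 with a bond order of 1.43, the three bonds that the drawing makes double. Beside them stand C6-C7 with a bond order of 1.31 and C8-C2 with a bond order of 1.32, the two that the drawing makes single. The sulfur atom shows S4 with a charge of 1.91 e at the reactant end of the path and then S4 with a charge of 1.48 e at the transition state.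

How far has each breaking bond come? C10-S4 has made 70% of its change in bond order, and C3-S4 has made 54% of its change in bond order. On average the two breaking bonds stand at 62% of their change in bond order. As for the place of the saddle point on the path, the blind forecast that the transition state would be central does not hold: the saddle point is late.

Now to the energies, and there is one convention you need for them: barriers are counted from the minimum at the reactant end of the path; unless something else is named they are given in electronic energy, in the gas phase, at ωB97M-V/def2-TZVP//B3LYP-D3(BJ)/def2-SVP. Between the two ends of the path the calculation has a reaction energy of 19.0 kcal/mol in electronic energy between the minima at the two ends of the path at ωB97M-V/def2-TZVP//B3LYP-D3(BJ)/def2-SVP in the gas phase. That is uphill, so the guess of a large driving force does not hold in electronic energy at this level.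

The surroundings come next, and you can take them one at a time. Going from the gas phase to the SMD (solvation model based on density) continuum model of acetonitrile at B3LYP-D3(BJ)/def2-SVP, in electronic energy, raises the barrier, counted from the reactant at its lowest located minimum, by 1.1 kcal/mol. Going from the gas phase to the SMD (solvation model based on density) continuum model of toluene at B3LYP-D3(BJ)/def2-SVP, in electronic energy, moves the barrier, counted from the reactant at its lowest located minimum, by 0.6 kcal/mol, which counts as about the same.

Now the height itself, which you asked about at the start. Keeping the structures of the saddle point and of the minima on both sides as B3LYP-D3(BJ)/def2-SVP gave them, the barrier in electronic energy above the minimum at the reactant end of the path in the gas phase is 19.8 kcal/mol at B3LYP-D3(BJ)/def2-SVP, 20.7 kcal/mol at B3LYP/6-31G(d), 33.3 kcal/mol at M06-2X/def2-TZVP, 33.2 kcal/mol at PBE0-D3(BJ)/def2-TZVP and 36.2 kcal/mol at ωB97M-V/def2-TZVP. The blind forecast of 27.0 kcal/mol for the barrier in electronic energy above the minimum at the reactant end of the path at ωB97M-V/def2-TZVP//B3LYP-D3(BJ)/def2-SVP in the gas phase was 9.2 kcal/mol too low.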